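The fork in this case lies in orientation alone: both paths start from the same two molecules, `O=C1CC[N+:4](=[CH2:6])[N-:7]1` and `Brc1ccc([C:3]#[CH:9])cc1`. The first molecule is a five-membered ring holding a carbonyl group, two methylene groups and two adjacent nitrogen atoms. As drawn, N4 carries a positive formal charge and a double bond to the methylene end C6, while N7 carries a negative formal charge and is bonded to the carbonyl carbon. The second molecule is a terminal alkyne, in which C9 bears the hydrogen and C3 bears the bromophenyl group.

The reacting unit of the ring thus offers two ends, C6 and N7, and the triple bond offers two ends, C3 and C9. They can be paired in two ways. One way is drawn as `O=C1CC[N+:4](=[CH2:6])[N-:7]1.Brc1ccc([C:3]#[CH:9])cc1>>O=C1CC[N:4]2[CH2:6][CH:9]=[C:3](c3ccc(Br)cc3)[N:7]12`. Here C6-C9 forms and N7-C3 forms, and the substituted carbon ends up at nitrogen. The other way is drawn as `O=C1CC[N+:4](=[CH2:6])[N-:7]1.Brc1ccc([C:3]#[CH:9])cc1>>O=C1CC[N:4]2[CH2:6][C:3](c3ccc(Br)cc3)=[CH:9][N:7]12`. Here C6-C3 forms and N7-C9 forms, and the substituted carbon ends up at carbon. In both drawings C6-N4 drops to a single bond, and the triple bond of the alkyne ends as a double bond. The carbonyl group and the two ring methylene groups stand unchanged, and the formal charges of the starting ring are gone from both products. Each product is a bicycle of two five-membered rings sharing a nitrogen-nitrogen bond. The two products are isomers, told apart by the position of the bromophenyl group on the new ring.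

The drawings leave several matters open. Each path has one step and one transition state in the calculation. How far have the two new bonds of each path come at that point? How high is each barrier? And what distinguishes one transition state from the other?

Progress along a new bond can be followed through its bond order, and bond orders are Wiberg bond orders in the IAO basis, at B3LYP-D3(BJ)/def2-SVP. For the pairing of C6 with C9, C6-C9 has made 37% of its change in bond order at the transition state of the substituted carbon at nitrogen path, and N7-C3 has made 16% of its change in bond order. The two forming bonds have made 26% of their change in bond order on average. The other pairing joins C6 to C3 and N7 to C9. There, C6-C3 has made 29% of its change in bond order at the transition state of the substituted carbon at carbon path, and N7-C9 has made 30% of its change in bond order. The two forming bonds have made 30% of their change in bond order on average.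

With both transition states described, the question of height comes up. Here the level is ωB97M-V/def2-TZVP//B3LYP-D3(BJ)/def2-SVP in the gas phase, energies are told in electronic energy and a barrier is measured from the separated molecules, save where something else is named. Across the fork, going from the substituted carbon at nitrogen path to the substituted carbon at carbon path raises the barrier in electronic energy above the separated molecules at ωB97M-V/def2-TZVP//B3LYP-D3(BJ)/def2-SVP in the gas phase by 1.6 kcal/mol, from 8.9 kcal/mol to 10.5 kcal/mol. On these numbers, the substituted carbon at nitrogen path is favoured over the substituted carbon at carbon path, of the paths computed.

What distinguishes the two transition states? One question concerns their place along the paths, and the calculation has an answer: the transition state is early in both paths. A second concerns the overall share of bond change reached at those points. The mean share of their change in bond order that the two forming bonds have made at the transition state of the substituted carbon at nitrogen path, 26%, and that at the transition state of the substituted carbon at carbon path, 30%, are about the same. A third concerns balance: how evenly do the two new bonds of a path divide the change between them? The synchronicity at the transition state of the substituted carbon at carbon path, 0.98, is larger than that at the transition state of the substituted carbon at nitrogen path, 0.60. Read bond by bond, at the transition state of the substituted carbon at nitrogen path, N7-C3 is less advanced than C6-C9. On the other path, N7-C9 and C6-C3 are about equally far along at the transition state of the substituted carbon at carbon path.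

A further comparison concerns the two isomeric products drawn at the outset. The reaction energy in electronic energy between the separate, relaxed molecules of the two sides at ωB97M-V/def2-TZVP//B3LYP-D3(BJ)/def2-SVP in the gas phase on the substituted carbon at nitrogen path, -58.2 kcal/mol, is higher than that on the substituted carbon at carbon path, -59.3 kcal/mol. A second pair of barriers belongs to the method of the geometries themselves, and here the barrier in electronic energy above the separated molecules at B3LYP-D3(BJ)/def2-SVP in the gas phase on the substituted carbon at carbon path, 6.7 kcal/mol, is higher than that on the substituted carbon at nitrogen path, 3.0 kcal/mol.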